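A: Start with the drawn ester `CC(C)(C)[CH2:1][CH2:2][O:3][CH:8]=[O:7]`. C1 carries a tert-butyl group, H1 and the methylene carbon C2. C2 is bonded to the ester oxygen O3, and O3 to the formyl carbon C8, whose carbonyl oxygen is O7.

B: Which bonds have to change to reach `C=CC(C)(C)C` and `O=CO`?

A: H1-O7 forms. H1-C1 breaks, and C2-O3 breaks. C1-C2 rises to a double bond, O3-C8 rises to a double bond, and C8-O7 drops to a single bond. The reacting atoms form a ring of six atoms at the transition state.

B: What would one expect for the height, from the structures alone?

A: The forecaster reasoned that C2 is primary and that developing positive character there would find scant support. It thought the tert-butyl group on C1 would help only weakly with the loss of H1. The product would be a terminal, monosubstituted alkene, which the forecaster judged the least stabilised type. The formyl hydrogen was expected to add nothing. The forecaster concluded that the barrier should lie on the high side for this kind of elimination.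

B: And the reaction energy?

A: The forecaster argued that the bonds lost and the bonds made should roughly balance. It expected the terminal alkene to tip the balance somewhat toward an energy cost.

B: Then fix the convention.

A: For this conversation, unless something else is named, an energy here is an electronic energy at ωB97M-V/def2-TZVP on geometries from B3LYP-D3(BJ)/def2-SVP in the gas phase, and a barrier is counted from the reactant at its lowest located minimum. The saddle point comes out with a 51.8 kcal/mol barrier in electronic energy above the reactant at its lowest located minimum at ωB97M-V/def2-TZVP//B3LYP-D3(BJ)/def2-SVP in the gas phase.

B: On the height, then: the blind forecast of 46.0 kcal/mol for the barrier in electronic energy above the reactant at its lowest located minimum at ωB97M-V/def2-TZVP//B3LYP-D3(BJ)/def2-SVP in the gas phase lies 5.8 kcal/mol under the calculated value.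

A: Products against ester, the calculation finds a 16.7 kcal/mol reaction energy in electronic energy between the separate, relaxed molecules of the two sides at ωB97M-V/def2-TZVP//B3LYP-D3(BJ)/def2-SVP in the gas phase. The blind forecast of 8.0 kcal/mol for the reaction energy in electronic energy between the separate, relaxed molecules of the two sides at ωB97M-V/def2-TZVP//B3LYP-D3(BJ)/def2-SVP in the gas phase lies 8.7 kcal/mol under the calculated value.

B: Now the kinds of energy. What is zero-point energy, briefly?

A: It is the vibrational energy that a molecule keeps even in its lowest vibrational state. With it included, the same saddle point has a 46.8 kcal/mol barrier in electronic energy with zero-point energy above the reactant at its lowest located minimum at ωB97M-V/def2-TZVP//B3LYP-D3(BJ)/def2-SVP in the gas phase.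

B: And the next kind?

A: That step leads to a 46.9 kcal/mol barrier in enthalpy above the reactant at its lowest located minimum at ωB97M-V/def2-TZVP//B3LYP-D3(BJ)/def2-SVP in the gas phase. One step on, the saddle point has a 47.2 kcal/mol barrier in free energy (harmonic, 1 atm) above the reactant at its lowest located minimum at ωB97M-V/def2-TZVP//B3LYP-D3(BJ)/def2-SVP in the gas phase.

B: With the low modes treated differently and the other standard state?

A: One then quotes a 46.9 kcal/mol barrier in free energy (low modes after Grimme, 1 M) above the reactant at its lowest located minimum at ωB97M-V/def2-TZVP//B3LYP-D3(BJ)/def2-SVP in the gas phase.

B: Same geometries, other levels?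

A: Side by side, the barrier in electronic energy above the reactant at its lowest located minimum in the gas phase, always with the saddle point and the minima on both sides as optimised at B3LYP-D3(BJ)/def2-SVP, comes to 47.9 kcal/mol at B3LYP-D3(BJ)/def2-SVP, 50.0 kcal/mol at B3LYP-D3(BJ)/6-31G(d), 50.1 kcal/mol at PBE0-D3(BJ)/def2-SVP, 51.5 kcal/mol at ωB97X-D/6-311+G(d,p) and 51.8 kcal/mol at ωB97M-V/def2-TZVP.

B: And a medium around it?

A: For acetonitrile, going from the gas phase to the SMD (solvation model based on density) continuum model of acetonitrile at B3LYP-D3(BJ)/def2-SVP, in electronic energy, moves the barrier, counted from the reactant at its lowest located minimum, by 0.4 kcal/mol, which counts as about the same. For toluene, going from the gas phase to the SMD (solvation model based on density) continuum model of toluene at B3LYP-D3(BJ)/def2-SVP, in electronic energy, moves the barrier, counted from the reactant at its lowest located minimum, by 0.1 kcal/mol, which counts as about the same.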